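`C[C:9]([O:5][C@H:2](c1ccc(O)cc1)[CH:8]=[CH2:1])=[CH2:7]`

Bonds to sort out: C7-C1 has to form and O5-C2 has to break, in the step `C[C:9]([O:5][C@H:2](c1ccc(O)cc1)[CH:8]=[CH2:1])=[CH2:7]>>C[C:9](=[O:5])[CH2:7][CH2:1]/[CH:8]=[CH:2]/c1ccc(O)cc1`. Reading the left side: C2 carries the phenol ring, O5 and C8, and C8 is double-bonded to C1. O5 links C2 to C9, and C9 carries a methyl group and the methylene end C7. On the right, C9-O5 rises to a double bond and C2-C8 rises to a double bond, while C7-C9 drops to a single bond and C8-C1 drops to a single bond. C2 still carries the phenol ring, and C9 still carries the methyl group. The step drawn here, read from left to right, is a Claisen-type [3,3]-sigmatropic rearrangement of an allyl vinyl or allyl aryl ether, sulfide or amine.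

The saddle point and the minima on both sides were optimised at B3LYP-D3(BJ)/def2-SVP in gas phase. At that saddle point C7, C9, O5, C2, C8 and C1 form a ring of six atoms, a chair. The levels B3LYP/def2-SVP and PBE0-D3(BJ)/def2-SVP are single points on those structures. What I want on record: how far does the barrier of this one saddle point differ from level to level, and how high is it at each? And what is the reaction energy at each level?

Here the level is B3LYP-D3(BJ)/def2-SVP in the gas phase, energies are told in electronic energy and a barrier is measured from the reactant at its lowest located minimum, save where something else is named.

Shifts go down ahead of the barriers, one level at a time. Set against B3LYP-D3(BJ)/def2-SVP, B3LYP/def2-SVP//B3LYP-D3(BJ)/def2-SVP raises the barrier, counted from the reactant at its lowest located minimum, by 1.3 kcal/mol; both barriers are in electronic energy in the gas phase. Now the remaining single-point level: set against B3LYP-D3(BJ)/def2-SVP, PBE0-D3(BJ)/def2-SVP//B3LYP-D3(BJ)/def2-SVP raises the barrier, counted from the reactant at its lowest located minimum, by 3.5 kcal/mol; both barriers are in electronic energy in the gas phase.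

On to the barriers themselves, starting from the geometry's own level. This saddle point has a barrier that comes to 23.4 kcal/mol in electronic energy above the reactant at its lowest located minimum at B3LYP-D3(BJ)/def2-SVP in the gas phase. Next in the notes comes a barrier that comes to 24.7 kcal/mol in electronic energy above the reactant at its lowest located minimum at B3LYP/def2-SVP//B3LYP-D3(BJ)/def2-SVP in the gas phase. The third entry is a barrier that comes to 26.9 kcal/mol in electronic energy above the reactant at its lowest located minimum at PBE0-D3(BJ)/def2-SVP//B3LYP-D3(BJ)/def2-SVP in the gas phase.

Now the reaction energies, for the step from the reactant to the ketone product, in the same order of levels. The geometry's own level gives a -23.2 kcal/mol reaction energy in electronic energy between the reactant and the product, each at its lowest located minimum at B3LYP-D3(BJ)/def2-SVP in the gas phase. The next entry is a -24.9 kcal/mol reaction energy in electronic energy between the reactant and the product, each at its lowest located minimum at B3LYP/def2-SVP//B3LYP-D3(BJ)/def2-SVP in the gas phase. The third line of this list has a -24.5 kcal/mol reaction energy in electronic energy between the reactant and the product, each at its lowest located minimum at PBE0-D3(BJ)/def2-SVP//B3LYP-D3(BJ)/def2-SVP in the gas phase.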